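Two bonds have to be made and two broken in `FC(F)[CH2:5][OH:7].Brc1ccc(C[CH:2]=[O:9])cc1>>FC(F)[CH:5]=[O:7].Brc1ccc(C[CH2:2][OH:9])cc1`: H5-C2 and H7-O9 form, and H5-C5 and O7-H7 break. As drawn, from left to right, this step is an uncatalysed transfer of two hydrogens from an alcohol to a carbonyl group. On the left, `[OH:7][CH2:5]C(F)F` carries both hydrogens that travel: H7 sits on O7, and H5 sits on C5, the carbon joined to the carbon that bears the two fluorines. The partner `[O:9]=[CH:2]Cc1ccc(Br)cc1` offers the carbonyl carbon C2 and the carbonyl oxygen O9; C2 is joined to a methylene carbon, and that carbon to a benzene ring with bromine in the para position. No third molecule is drawn, and every species is neutral. Four heavy atoms receive or give up a hydrogen: C5, O7, C2 and O9. C5-O7 rises to a double bond, giving `[O:7]=[CH:5]C(F)F`. C2-O9 drops to a single bond, giving `[OH:9][CH2:2]Cc1ccc(Br)cc1`. On the right, the former carbonyl carbon C2 holds the former H5, and O9 holds the former H7. The carbon-fluorine bonds, the carbon-bromine bond and the benzene ring stay as drawn on both sides.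

How high is the saddle point that connects these two sides? How far does that number differ from level to level on unchanged structures? The saddle point and the minima on both sides were optimised at B3LYP-D3(BJ)/def2-SVP; this is the geometry's own level, and every other level here is a single point on those structures. The setting, unless another is named: electronic energy, B3LYP-D3(BJ)/def2-SVP, the gas phase, with a barrier measured from the separated molecules.

The shifts come ahead of the barriers themselves. B3LYP/6-31G(d) carries the functional name of the geometry's own level, with another basis set. It opens the series: in electronic energy in the gas phase, the change from B3LYP-D3(BJ)/def2-SVP to B3LYP/6-31G(d)//B3LYP-D3(BJ)/def2-SVP raises the barrier, counted from the separated molecules, by 9.6 kcal/mol (this shift includes the effect of dropping the dispersion correction). Next in the series, in electronic energy in the gas phase, the change from B3LYP-D3(BJ)/def2-SVP to PBE0-D3(BJ)/def2-TZVP//B3LYP-D3(BJ)/def2-SVP raises the barrier, counted from the separated molecules, by 2.5 kcal/mol. To close the series, in electronic energy in the gas phase, the change from B3LYP-D3(BJ)/def2-SVP to ωB97X-D/def2-TZVP//B3LYP-D3(BJ)/def2-SVP raises the barrier, counted from the separated molecules, by 8.2 kcal/mol.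

What barriers stand at these levels? The geometry's own level carries a 21.8 kcal/mol barrier at B3LYP-D3(BJ)/def2-SVP in the gas phase, in electronic energy, above the separated molecules. In the same order, the calculation next has a 31.4 kcal/mol barrier at B3LYP/6-31G(d)//B3LYP-D3(BJ)/def2-SVP in the gas phase, in electronic energy, above the separated molecules. The third entry is a 24.3 kcal/mol barrier at PBE0-D3(BJ)/def2-TZVP//B3LYP-D3(BJ)/def2-SVP in the gas phase, in electronic energy, above the separated molecules. The series ends with a 30.0 kcal/mol barrier at ωB97X-D/def2-TZVP//B3LYP-D3(BJ)/def2-SVP in the gas phase, in electronic energy, above the separated molecules.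

Each level also assigns an energy difference between the two sides of the drawn reaction. How large is it at each level, taken in the same order? The geometry's own level has a 6.5 kcal/mol reaction energy at B3LYP-D3(BJ)/def2-SVP in the gas phase, in electronic energy, between the separate, relaxed molecules of the two sides. Next stands a 6.7 kcal/mol reaction energy at B3LYP/6-31G(d)//B3LYP-D3(BJ)/def2-SVP in the gas phase, in electronic energy, between the separate, relaxed molecules of the two sides. The third entry is a 6.3 kcal/mol reaction energy at PBE0-D3(BJ)/def2-TZVP//B3LYP-D3(BJ)/def2-SVP in the gas phase, in electronic energy, between the separate, relaxed molecules of the two sides. The series ends with a 5.9 kcal/mol reaction energy at ωB97X-D/def2-TZVP//B3LYP-D3(BJ)/def2-SVP in the gas phase, in electronic energy, between the separate, relaxed molecules of the two sides.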